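Start with what sits on or next to the reacting atoms as drawn, here in `C=[C:2](C)[O:7]/[C:1](C)=[CH:5]/N>>C=[C:2](C)[C@H:5](N)[C:1](C)=[O:7]`: C5 carries an amino group and one hydrogen, C1 carries a methyl group, and C2 carries a methyl group and a double bond to a methylene end. The bonds that change in this step: a carbon-carbon bond forms, a carbon-oxygen bond breaks, a carbon-oxygen single bond becomes a double bond and a carbon-carbon double bond becomes a single bond; the members of its class, steps that start from one molecule, drawn from a public data set and recomputed here, share this pattern. Membership goes by the changing bonds and by which of them share an atom, not by what else the molecule bears; the largest member has 10 non-hydrogen atoms.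

The reactant is an open-chain enol ether with O7 as its bridge. On one side of O7 stands C2, part of an isopropenyl unit; on the other stands C1, double-bonded to C5. Along the chain, O7 and C1 lie between C2 and C5, and these two end atoms share no bond. C2-C5 forms, a new carbon-carbon bond between them. C2-O7 breaks. C1-O7 rises to a double bond, and C1-C5 drops to a single bond. At the saddle point, C1, C5, C2 and O7 make up a ring of four atoms. The product is an open-chain ketone with an amino group on the carbon next to the carbonyl. C1 now bears its methyl group and the carbonyl oxygen O7, and C5 bears the amino group, one hydrogen, C1 and C2. C5 is a stereocentre in the product, drawn as a single configuration.

The two barriers told here count from the minimum at the reactant end of the path; in this class one molecule passes through the saddle point; all at B3LYP-D3(BJ)/def2-SVP, geometries and harmonic frequencies too, as an ideal gas at 298.15 K and 1 atm. The Gibbs free energy of activation is the electronic barrier plus the changes in zero-point energy and thermal enthalpy, plus the entropy term, which is minus the temperature times the change in entropy. This step's barrier goes from 68.3 kcal/mol in electronic energy to 65.4 kcal/mol in free energy: by -2.9 kcal/mol. Counted over 79 of the class's steps, the correction has a median of -1.8 kcal/mol; the middle four fifths reach from -3.5 kcal/mol to -0.3 kcal/mol; the step told here lies inside that range. A margin of 1.7 kcal/mol around the electronic barrier less 1.8 kcal/mol took in at least four in five of these steps: keep it for a further step. Tried on this step: 68.3 kcal/mol with 1.8 kcal/mol taken off comes to 66.5 kcal/mol; the calculation gives 65.4 kcal/mol: 1.1 kcal/mol off, inside the margin.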